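`N[c:6]1[cH:7][c:9](O)[nH][c:8]1O`

The bond that has to be made is C8-C9; as drawn, no bond breaks. The starting material `N[c:6]1[cH:7][c:9](O)[nH][c:8]1O` is a five-membered ring holding one nitrogen, with hydroxyl groups on C8 and C9, the two carbons that flank that nitrogen, and an amino group on C6. C8 and C9 are joined to the same nitrogen but have no direct link to each other. Once the new bond C8-C9 forms, those two carbons and the nitrogen make up a small ring of three atoms inside the product `N[C:6]1=[CH:7][C:9]2(O)N[C:8]12O`, fused to a ring of four carbons. The rest of the skeleton has to follow suit. C8-C6 drops to a single bond, C9-C7 drops to a single bond, and C6-C7 rises to a double bond. With labels the whole change reads `N[c:6]1[cH:7][c:9](O)[nH][c:8]1O>>N[C:6]1=[CH:7][C:9]2(O)N[C:8]12O`. At the saddle point C8 and C9 form a ring of three atoms with the spectator ring nitrogen, while the bonds that change make up the ring of four carbons, C6, C7, C9 and C8.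

All stationary points were optimised at B3LYP-D3(BJ)/def2-SVP in the gas phase. The other levels are single points on those structures. For anyone reading a barrier in a paper, the practical questions are these. How high is the climb from the starting material to the saddle point? How much does that number move when another level is put on the same structures? What does the dispersion term do to it?

A word on conventions comes before any energy: barriers are counted from the minimum at the reactant end of the path; unless something else is named they are given in electronic energy, in the gas phase, at B3LYP-D3(BJ)/def2-SVP.

As for the height of the climb, with the saddle point and the minima on both sides kept as optimised at B3LYP-D3(BJ)/def2-SVP, the barrier in electronic energy above the minimum at the reactant end of the path in the gas phase comes to 84.1 kcal/mol at B3LYP-D3(BJ)/def2-SVP, 84.2 kcal/mol at B3LYP/def2-SVP, 83.5 kcal/mol at M06-2X/def2-TZVP and 82.5 kcal/mol at ωB97M-V/def2-TZVP.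

The energy difference between the two ends of the path is a separate matter. At the geometry's own level the calculation finds a reaction energy in electronic energy between the minima at the two ends of the path at B3LYP-D3(BJ)/def2-SVP in the gas phase that comes to 70.0 kcal/mol. Leaving the dispersion term out yields a reaction energy in electronic energy between the minima at the two ends of the path at B3LYP/def2-SVP//B3LYP-D3(BJ)/def2-SVP in the gas phase that comes to 69.5 kcal/mol. Next comes a reaction energy in electronic energy between the minima at the two ends of the path at M06-2X/def2-TZVP//B3LYP-D3(BJ)/def2-SVP in the gas phase that comes to 65.2 kcal/mol. The last level in the series has a reaction energy in electronic energy between the minima at the two ends of the path at ωB97M-V/def2-TZVP//B3LYP-D3(BJ)/def2-SVP in the gas phase that comes to 63.7 kcal/mol.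

Now the shifts in the barrier, taken in the same order of levels. For the dispersion term, at B3LYP-D3(BJ)/def2-SVP, in electronic energy, the D3(BJ) dispersion term moves the barrier, counted from the minimum at the reactant end of the path, by 0.2 kcal/mol, which counts as about the same. Turning to the next level, set against B3LYP-D3(BJ)/def2-SVP, M06-2X/def2-TZVP//B3LYP-D3(BJ)/def2-SVP moves the barrier, counted from the minimum at the reactant end of the path, by 0.6 kcal/mol, which counts as about the same, both in electronic energy in the gas phase. Finally, set against B3LYP-D3(BJ)/def2-SVP, ωB97M-V/def2-TZVP//B3LYP-D3(BJ)/def2-SVP lowers the barrier, counted from the minimum at the reactant end of the path, by 1.5 kcal/mol, both in electronic energy in the gas phase.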